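This case opens with the frontier orbital energies of the two partners, and partner A is `[F:2][C:3][Cl:7]`, which bears F2, C3 and Cl7, and partner B is `C[SiH:1](C)c1cccc(Cl)c1`, which bears Si1 and H1. The calculation places the HOMO of partner A at -7.6 eV at B3LYP-D3(BJ)/def2-SVP and the LUMO of partner A at -3.0 eV at B3LYP-D3(BJ)/def2-SVP. For partner B it has the HOMO of partner B at -6.7 eV at B3LYP-D3(BJ)/def2-SVP and the LUMO of partner B at -0.8 eV at B3LYP-D3(BJ)/def2-SVP. Which occupied orbital lies closer to an empty orbital on the other molecule? The gap from the HOMO of partner B to the LUMO of partner A at B3LYP-D3(BJ)/def2-SVP, 3.7 eV, is smaller than the gap from the HOMO of partner A to the LUMO of partner B at B3LYP-D3(BJ)/def2-SVP, 6.8 eV.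

The step as drawn is `[F:2][C:3][Cl:7].C[SiH:1](C)c1cccc(Cl)c1>>C[Si:1](C)(c1cccc(Cl)c1)[C@@H:3]([F:2])[Cl:7]`.

The step drawn here, read from left to right, is an insertion of a singlet carbene into the Si-H bond of a hydrosilane.

On the left, C3 carries F2 and Cl7 and has two substituents. On the right, it carries F2, Cl7, H1 and Si1, and the product is drawn as a single stereoisomer at that carbon. Si1 bears two methyl groups, a chlorophenyl ring and H1, and it keeps the methyl groups and the ring throughout. Two bonds form, C3-Si1 and C3-H1, and one breaks, Si1-H1. Several questions are open. Does the path pass through an intermediate, or does one saddle point connect the two sides? How long are the three bonds at that saddle point, and how far has each come? Which partner gives electrons, and what does it cost to bend each partner into shape?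

The optimised saddle point has C3-Si1 at 2.29 Å and C3-H1 at 1.75 Å and Si1-H1 at 1.56 Å at the transition state. The ends of the path offer the points of comparison, with an Si1-H1 distance of 1.50 Å at the reactant end of the path, and then a C3-Si1 distance of 1.92 Å at the product end of the path and a C3-H1 distance of 1.10 Å. For the progress of each bond, by bond order is meant the Wiberg bond order in the IAO basis, by charge the IAO charge, at B3LYP-D3(BJ)/def2-SVP. C3-Si1 has made 41% of its change in bond order at the transition state, C3-H1 has made 33% of its change in bond order, and Si1-H1 has made 34% of its change in bond order. At the transition state, Si1-H1 and C3-H1 are about equally far along. The three forming and breaking bonds have made 36% of their change in bond order on average at the transition state, with a synchronicity of 0.94 at the transition state. As for the overall course of the step, the path has a single stage, and the transition state is early.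

Now the direction of electron flow. Partner B has given up 0.17 e of charge at the transition state, and partner A has taken up 0.17 e of charge at the transition state. At the central carbon, the charge runs from 0.09 e on C3 at the reactant end of the path to 0.03 e on C3 at the transition state.

The energies come next, and unless something else is named, barriers are counted from the separated molecules and given in enthalpy, in the gas phase, at ωB97M-V/def2-TZVP//B3LYP-D3(BJ)/def2-SVP. What does the bending of each partner cost? The electronic distortion energy of partner B at B3LYP-D3(BJ)/def2-SVP in the gas phase, 5.5 kcal/mol, is larger than that of partner A, 0.4 kcal/mol. Set against this cost stands an electronic interaction energy of -4.4 kcal/mol between the two distorted partners at the transition state at B3LYP-D3(BJ)/def2-SVP in the gas phase.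

How high is the barrier? In the calculation, on the geometries optimised at B3LYP-D3(BJ)/def2-SVP, the saddle point's and those of the minima on both sides, the barrier in enthalpy above the separated molecules in the gas phase comes to 3.5 kcal/mol at M06-2X/def2-TZVP, 4.5 kcal/mol at ωB97X-D/6-311+G(d,p), 5.5 kcal/mol at ωB97X-D/def2-TZVP and 4.2 kcal/mol at ωB97M-V/def2-TZVP. And where does the step end? The two sides of the drawn equation are separated by a reaction energy of -68.0 kcal/mol in enthalpy between the separate, relaxed molecules of the two sides at ωB97M-V/def2-TZVP//B3LYP-D3(BJ)/def2-SVP in the gas phase.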